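`[CH2:2]=[N+:3]=[N-:5].C/[N:6]=[CH:1]/CC(F)(F)F`

Look, all of you, at the ring of five atoms in which the bonds change at the saddle point: C1, C2, N3, N5 and N6, in the reaction `[CH2:2]=[N+:3]=[N-:5].C/[N:6]=[CH:1]/CC(F)(F)F>>C[N:6]1[N:5]=[N:3][CH2:2][C@@H:1]1CC(F)(F)F`. As drawn, from left to right, this step is a 1,3-dipolar cycloaddition of a diazo compound to an imine.

What can you read off the drawing? In the diazo compound, C2 is the methylene end, joined to N3, which bears the positive formal charge, and N5 is the end nitrogen with the negative one. In the imine, C1 is doubly bonded to N6; N6 carries a methyl group, and C1 carries a methylene that bears the trifluoromethyl group. Which bonds must form? Two: C2-C1 and N5-N6. C2-N3 drops to a single bond, and C1-N6 drops to a single bond.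

Where was the saddle point found? It was optimised at B3LYP-D3(BJ)/def2-SVP, as were the minima on both sides, and every other level you meet today is a single point on those geometries. That leaves you two open questions. How high is the barrier to this step, and how far does the number differ from level to level?

Energies are given in electronic energy at B3LYP-D3(BJ)/def2-SVP in the gas phase, unless something else is named, and a barrier is counted from the separated molecules. Your starting point is a 16.5 kcal/mol barrier in electronic energy above the separated molecules at B3LYP-D3(BJ)/def2-SVP in the gas phase. For the whole step, the calculation has a -27.1 kcal/mol reaction energy in electronic energy between the separate, relaxed molecules of the two sides at B3LYP-D3(BJ)/def2-SVP in the gas phase.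

Now take the two levels that differ from the geometry's own in the basis set alone. What does the first of them give? There you find a 14.3 kcal/mol barrier in electronic energy above the separated molecules at B3LYP-D3(BJ)/6-31G(d)//B3LYP-D3(BJ)/def2-SVP in the gas phase. The step as a whole comes to a -29.2 kcal/mol reaction energy in electronic energy between the separate, relaxed molecules of the two sides at B3LYP-D3(BJ)/6-31G(d)//B3LYP-D3(BJ)/def2-SVP in the gas phase. Against the starting point, going from B3LYP-D3(BJ)/def2-SVP to B3LYP-D3(BJ)/6-31G(d)//B3LYP-D3(BJ)/def2-SVP, in electronic energy in the gas phase, lowers the barrier, counted from the separated molecules, by 2.2 kcal/mol.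

And the second? Here the calculation yields a 19.0 kcal/mol barrier in electronic energy above the separated molecules at B3LYP-D3(BJ)/def2-TZVP//B3LYP-D3(BJ)/def2-SVP in the gas phase. For the whole step you have a -20.7 kcal/mol reaction energy in electronic energy between the separate, relaxed molecules of the two sides at B3LYP-D3(BJ)/def2-TZVP//B3LYP-D3(BJ)/def2-SVP in the gas phase. Once again against the starting point, going from B3LYP-D3(BJ)/def2-SVP to B3LYP-D3(BJ)/def2-TZVP//B3LYP-D3(BJ)/def2-SVP, in electronic energy in the gas phase, raises the barrier, counted from the separated molecules, by 2.5 kcal/mol.

That leaves a level with another name in both parts, ωB97X-D/6-311+G(d,p). What do you get from it on the same geometries? You get a 19.6 kcal/mol barrier in electronic energy above the separated molecules at ωB97X-D/6-311+G(d,p)//B3LYP-D3(BJ)/def2-SVP in the gas phase. The whole step stands at a -29.8 kcal/mol reaction energy in electronic energy between the separate, relaxed molecules of the two sides at ωB97X-D/6-311+G(d,p)//B3LYP-D3(BJ)/def2-SVP in the gas phase. Finally, going from B3LYP-D3(BJ)/def2-SVP to ωB97X-D/6-311+G(d,p)//B3LYP-D3(BJ)/def2-SVP, in electronic energy in the gas phase, raises the barrier, counted from the separated molecules, by 3.1 kcal/mol.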